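I start with what is drawn. The reactant `O=[C:5]1[O:6][CH2:9][C@H:4]1C(F)(F)F` is a four-membered ring holding an ester. C5 is the carbonyl carbon. It is bonded to the ring oxygen O6 and to C4. C4 carries the trifluoromethyl group and one hydrogen. C9 is a plain methylene, joined to O6 and to C4. The products are `O=[C:5]=[O:6]` and `[CH2:9]=[CH:4]C(F)(F)F`. I can read the changes off directly. C4-C5 breaks. C9-O6 breaks. C4-C9 rises to a double bond, and O6-C5 rises to a double bond. The ring comes apart into two molecules in the same step.

What would one expect from the structures alone? The forecaster reasoned that opening the small ring and making carbon dioxide with its strong double bonds should release energy. It thought that the alkene would be only moderately stabilised, since the trifluoromethyl group should add nothing by conjugation. For the climb, the forecaster pictured a polarised saddle point in which the carbon-oxygen bond would stretch ahead of the carbon-carbon bond, with positive charge expected at C9. The forecaster argued that the trifluoromethyl group on C4 would do nothing for such a charge and would slightly hurt the incipient double bond. It reasoned that C9 has no donor to help, so the barrier should lie somewhat above that of the unsubstituted parent.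

Now I need an energy, and a convention comes with it: energies are given in electronic energy at ωB97M-V/def2-TZVP//B3LYP-D3(BJ)/def2-SVP in the gas phase, unless something else is named, and a barrier is counted from the reactant at its lowest located minimum. For the ring opening I get a 43.2 kcal/mol barrier in electronic energy above the reactant at its lowest located minimum at ωB97M-V/def2-TZVP//B3LYP-D3(BJ)/def2-SVP in the gas phase. On the height of the climb, the blind forecast of 48.0 kcal/mol for the barrier in electronic energy above the reactant at its lowest located minimum at ωB97M-V/def2-TZVP//B3LYP-D3(BJ)/def2-SVP in the gas phase was 4.8 kcal/mol too high. The balance between the two sides is a -12.0 kcal/mol reaction energy in electronic energy between the separate, relaxed molecules of the two sides at ωB97M-V/def2-TZVP//B3LYP-D3(BJ)/def2-SVP in the gas phase. The blind forecast of -25.0 kcal/mol for the reaction energy in electronic energy between the separate, relaxed molecules of the two sides at ωB97M-V/def2-TZVP//B3LYP-D3(BJ)/def2-SVP in the gas phase was 13.0 kcal/mol too low.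

One saddle point, several numbers. I keep the geometries and change the level: keeping the structures of the saddle point and of the minima on both sides as B3LYP-D3(BJ)/def2-SVP gave them, the barrier in electronic energy above the reactant at its lowest located minimum in the gas phase is 39.9 kcal/mol at B3LYP-D3(BJ)/def2-SVP, 44.1 kcal/mol at M06-2X/6-311+G(d,p), 44.8 kcal/mol at PBE0-D3(BJ)/def2-SVP, 46.6 kcal/mol at ωB97X-D/def2-SVP and 43.2 kcal/mol at ωB97M-V/def2-TZVP. Next I take each shift in turn. Set against B3LYP-D3(BJ)/def2-SVP, M06-2X/6-311+G(d,p)//B3LYP-D3(BJ)/def2-SVP raises the barrier, counted from the reactant at its lowest located minimum, by 4.2 kcal/mol, both in electronic energy in the gas phase. Set against B3LYP-D3(BJ)/def2-SVP, PBE0-D3(BJ)/def2-SVP//B3LYP-D3(BJ)/def2-SVP raises the barrier, counted from the reactant at its lowest located minimum, by 4.9 kcal/mol, both in electronic energy in the gas phase. Set against B3LYP-D3(BJ)/def2-SVP, ωB97X-D/def2-SVP//B3LYP-D3(BJ)/def2-SVP raises the barrier, counted from the reactant at its lowest located minimum, by 6.7 kcal/mol, both in electronic energy in the gas phase.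

The medium remains. For toluene, going from the gas phase to the SMD (solvation model based on density) continuum model of toluene at B3LYP-D3(BJ)/def2-SVP, in electronic energy, moves the barrier, counted from the reactant at its lowest located minimum, by 0.0 kcal/mol, which counts as about the same. For acetonitrile, going from the gas phase to the SMD (solvation model based on density) continuum model of acetonitrile at B3LYP-D3(BJ)/def2-SVP, in electronic energy, moves the barrier, counted from the reactant at its lowest located minimum, by 0.2 kcal/mol, which counts as about the same.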